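`CC[c:6]1o[cH:8][cH:4][cH:9]1.c1cc(C[CH:2]=[O:7])co1`

Six atoms make up the ring in which the bonds change at the saddle point of this step: C6, C9, C4, C8, C2 and O7. The reaction as drawn is `CC[c:6]1o[cH:8][cH:4][cH:9]1.c1cc(C[CH:2]=[O:7])co1>>CC[C@:6]12O[C@H:8]([CH:4]=[CH:9]1)[C@H:2](Cc1ccoc1)[O:7]2`. The step drawn here, read from left to right, is a hetero-Diels-Alder reaction of a diene with a heterodienophile.

The reactant `CC[c:6]1[cH:9][cH:4][cH:8]o1` is a five-membered ring with one oxygen. C6 carries the ethyl group and C8 carries a hydrogen; both stand next to the ring oxygen, and C9 and C4 lie between them on the other side of the ring. In `[O:7]=[CH:2]Cc1ccoc1` the aldehyde carbon C2 is double-bonded to O7 and joined through a methylene group to a second five-membered ring, which takes no part in the change. Two new bonds have to form: C8-C2 and C6-O7. C2-O7 drops to a single bond, C8-C4 and C9-C6 drop to single bonds, and C4-C9 rises to a double bond. The former ring oxygen then bridges C6 and C8 in the product `CC[C@@:6]12[CH:9]=[CH:4][C@@H:8](O1)[C@H:2](Cc1ccoc1)[O:7]2`, and C6 carries two oxygens. In the calculation the saddle point is endo.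

The saddle point and the minima on both sides were optimised at B3LYP-D3(BJ)/def2-SVP; every other level here is a single point on those geometries. What does going from the level of the optimisation to each of the others do to the barrier, how high is the barrier at each level, and what sign does the reaction energy carry? For the numbers that follow, here the level is B3LYP-D3(BJ)/def2-SVP in the gas phase, energies are told in electronic energy and a barrier is measured from the separated molecules, save where something else is named.

The first single point is B3LYP-D3(BJ)/6-31G(d), with the density functional of the optimisation and another basis set. In electronic energy in the gas phase, the change from B3LYP-D3(BJ)/def2-SVP to B3LYP-D3(BJ)/6-31G(d)//B3LYP-D3(BJ)/def2-SVP lowers the barrier, counted from the separated molecules, by 1.5 kcal/mol. Next stand M06-2X/6-311+G(d,p) and M06-2X/6-31G(d), two basis sets on a second density functional. In electronic energy in the gas phase, the change from B3LYP-D3(BJ)/def2-SVP to M06-2X/6-311+G(d,p)//B3LYP-D3(BJ)/def2-SVP raises the barrier, counted from the separated molecules, by 1.5 kcal/mol. With the other basis set of that pair, in electronic energy in the gas phase, the change from B3LYP-D3(BJ)/def2-SVP to M06-2X/6-31G(d)//B3LYP-D3(BJ)/def2-SVP moves the barrier, counted from the separated molecules, by 0.8 kcal/mol: the two values count as about the same. The last single point has the basis set of the optimisation on a third density functional. In electronic energy in the gas phase, the change from B3LYP-D3(BJ)/def2-SVP to ωB97X-D/def2-SVP//B3LYP-D3(BJ)/def2-SVP moves the barrier, counted from the separated molecules, by 1.0 kcal/mol: the two values count as about the same. As for the barriers themselves, on the geometries optimised at B3LYP-D3(BJ)/def2-SVP, the saddle point's and those of the minima on both sides, the barrier in electronic energy above the separated molecules in the gas phase comes to 19.0 kcal/mol at B3LYP-D3(BJ)/def2-SVP, 17.5 kcal/mol at B3LYP-D3(BJ)/6-31G(d), 20.5 kcal/mol at M06-2X/6-311+G(d,p), 18.2 kcal/mol at M06-2X/6-31G(d) and 20.0 kcal/mol at ωB97X-D/def2-SVP.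

There remains the balance between the two sides of the step, taken in the same order of levels. For the level of the optimisation the calculation reaches a 2.5 kcal/mol reaction energy in electronic energy between the separate, relaxed molecules of the two sides at B3LYP-D3(BJ)/def2-SVP in the gas phase. The first single point brings a 0.9 kcal/mol reaction energy in electronic energy between the separate, relaxed molecules of the two sides at B3LYP-D3(BJ)/6-31G(d)//B3LYP-D3(BJ)/def2-SVP in the gas phase. The next two give a -1.0 kcal/mol reaction energy in electronic energy between the separate, relaxed molecules of the two sides at M06-2X/6-311+G(d,p)//B3LYP-D3(BJ)/def2-SVP in the gas phase and a -4.9 kcal/mol reaction energy in electronic energy between the separate, relaxed molecules of the two sides at M06-2X/6-31G(d)//B3LYP-D3(BJ)/def2-SVP in the gas phase. The last single point ends the series with a -1.9 kcal/mol reaction energy in electronic energy between the separate, relaxed molecules of the two sides at ωB97X-D/def2-SVP//B3LYP-D3(BJ)/def2-SVP in the gas phase.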